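The bonds you have to make and break can all be read from the reaction as drawn: `C[CH:6]=[N+:1]=[N-:3].FC(F)(F)[N:8]=[CH2:9]>>C[C@H:6]1[N:1]=[N:3][N:8](C(F)(F)F)[CH2:9]1`. As drawn, from left to right, this step is a 1,3-dipolar cycloaddition of a diazo compound to an imine.

Which bonds are they? Two new bonds have to be made: C6-C9, between the two carbon ends, and N3-N8, between the terminal nitrogen of the diazo compound and the nitrogen of the imine. No bond has to be broken outright. What gives way in its place? C6-N1 drops to a single bond, and C9-N8 drops to a single bond.

Now look at what you start from. In the diazo compound, C6 carries a methyl group and one hydrogen, and it is drawn with a double bond to N1. N1 carries the formal positive charge and has a second double bond, to N3. N3 stands at the end of the chain and carries the formal negative charge. You therefore have a row of three atoms, and its two ends, C6 and N3, are the atoms that take the new bonds.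

What about the imine? C9 is a methylene end, with two hydrogens beside its double bond to N8. N8 carries the trifluoromethyl group and no hydrogen. Neither atom bears a formal charge.

And what do you end up with? You get a five-membered ring, closed by C6-C9 and N3-N8, with no formal charge left on any atom. N1 and N3 stand in it joined by a double bond, N8 bears the trifluoromethyl group, and C6, with its methyl group and hydrogen, is a stereocentre drawn with one configuration.

Both barriers are electronic energies in the gas phase, counted from the separated molecules, on geometries from B3LYP-D3(BJ)/def2-SVP. Between B3LYP-D3(BJ)/def2-SVP and B3LYP-D3(BJ)/def2-TZVP this step's barrier moves by +2.3 kcal/mol: from 2.9 kcal/mol to 5.2 kcal/mol. Of its class 46 steps are computed alike: for them that move has a median of +3.2 kcal/mol, and eight of ten lie between +2.3 kcal/mol and +4.9 kcal/mol: this step lies at the lower edge of that span. Add the class's median to a barrier at B3LYP-D3(BJ)/def2-SVP: in eight of ten or more of these steps the sum lay within 1.7 kcal/mol of the barrier at B3LYP-D3(BJ)/def2-TZVP; on a next step of the class allow for as much. For this step the sum is 6.1 kcal/mol and the barrier at B3LYP-D3(BJ)/def2-TZVP 5.2 kcal/mol: 0.9 kcal/mol apart, within the allowance; without the median added the miss is 2.3 kcal/mol; this step is one of the 46 steps counted.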